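Bonds to make and break in `c1coc([C@@H:9]([CH3:3])[O:6][CH:7]=[O:4])c1>>c1coc([CH:9]=[CH2:3])c1.[O:6]=[CH:7][OH:4]`: H3-O4 is the one to make, H3-C3 and C9-O6 are the two to break.

The step drawn here, read from left to right, is an ester pyrolysis (syn elimination of an acid from a carboxylic or carbonic ester).

One molecule goes in: `[CH3:3][C@@H:9]([O:6][CH:7]=[O:4])c1ccco1`, a formate ester. Its alcohol side is built on C9, a stereocentre carrying four different things: a hydrogen, the methyl carbon C3, the ester oxygen O6 and a furan ring, attached at the ring carbon next to the ring oxygen. The furan is a five-membered ring with one oxygen, and none of its bonds stands among those that change. C3 is a plain methyl group with three hydrogens. H3 is one of them, and the other two stay on C3. On the acid side, O6 is joined by a single bond to C7. C7 carries its own hydrogen and a double bond to O4, the carbonyl oxygen at the end of the ester group.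

H3 passes from C3 to O4. C3-C9, single as drawn, rises to a double bond. O6-C7 rises to a double bond as well, and C7-O4 drops to a single bond. At the saddle point the reacting atoms form a ring of six atoms: C3, H3, O4, C7, O6 and C9. The six bonds that change are the six sides of that ring.

Two molecules come out. One is `[CH2:3]=[CH:9]c1ccco1`, where C9 now bears the furan ring, one hydrogen and a double bond to a methylene end, and is a stereocentre no longer. The other is `[O:6]=[CH:7][OH:4]`, formic acid, where O4 now bears the former H3 and O6 is the carbonyl oxygen.

Counted from the reactant at its lowest located minimum; in this class one molecule passes through the saddle point; all at B3LYP-D3(BJ)/def2-SVP, geometries and harmonic frequencies too, as an ideal gas at 298.15 K and 1 atm. Added here are the changes in zero-point energy and thermal enthalpy and the entropy term, which is minus the temperature times the change in entropy. In electronic energy 39.9 kcal/mol, in free energy 35.0 kcal/mol: this reaction's correction comes to -4.9 kcal/mol. The entropy term alone comes to -0.6 kcal/mol: a single molecule keeps its translation and nearly all its rotation on the way to the saddle point. In the 208 reactions counted for this class the median correction is -4.8 kcal/mol, four in five from -5.8 kcal/mol to -3.8 kcal/mol; here it lies inside that range. What to try on a further reaction of the class: take off 4.8 kcal/mol, allow a margin of 1.0 kcal/mol; at least four cases in five stayed inside that. 39.9 kcal/mol less 4.8 kcal/mol leaves 35.1 kcal/mol; computed: 35.0 kcal/mol; the gap, 0.1 kcal/mol, lies inside the margin.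

How often such an estimate holds was counted on some computed cases of the class; for further cases it may hold less often.

On the same geometries the more reliable ωB97M-V/def2-TZVP gives this step an electronic barrier of 47.2 kcal/mol.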